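I start with what is drawn: `C/[CH:8]=[CH:5]\[CH2:1][O:2]/[CH:6]=[CH:3]/C(N)=O`. An ether oxygen, O2, links a methylene carbon, C1, to a vinyl carbon, C6. C3 carries the primary amide group. C8 carries a methyl group. I want to reach `C[C@H:8]([CH:5]=[CH2:1])[C@@H:3](C(N)=O)[CH:6]=[O:2]`. C3-C8 forms. O2-C1 breaks. C6-O2 rises to a double bond, and so does C1-C5. C3-C6 drops to a single bond, and so does C5-C8. The reacting atoms close a ring of six at the transition state, a chair.

How high is the climb? The forecaster reasoned that the amide group on C3 would pull electron density from the vinyl ether end and polarise the changing bonds. It thought that this should ease the shift. The forecaster argued that the methyl group on the cis double bond would have to sit pseudoaxial in the chair, which should cost something. On balance it expected a barrier somewhat under that of the unsubstituted parent. For the reaction energy, the forecaster reasoned that a new carbonyl group should pay for the change. It thought that lost conjugation with the amide would trim the release.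

I fix my convention: the level is ωB97M-V/def2-TZVP//B3LYP-D3(BJ)/def2-SVP in the gas phase and the energies are given in electronic energy, unless something else is named; a barrier is counted from the reactant at its lowest located minimum. The computed climb is a barrier in electronic energy above the reactant at its lowest located minimum at ωB97M-V/def2-TZVP//B3LYP-D3(BJ)/def2-SVP in the gas phase that comes to 31.9 kcal/mol. On the height: the blind forecast of 26.0 kcal/mol for the barrier in electronic energy above the reactant at its lowest located minimum at ωB97M-V/def2-TZVP//B3LYP-D3(BJ)/def2-SVP in the gas phase was 5.9 kcal/mol too low. The two sides are separated by a reaction energy of -13.5 kcal/mol in electronic energy between the separate, relaxed molecules of the two sides at ωB97M-V/def2-TZVP//B3LYP-D3(BJ)/def2-SVP in the gas phase. The blind forecast of -18.0 kcal/mol for the reaction energy in electronic energy between the separate, relaxed molecules of the two sides at ωB97M-V/def2-TZVP//B3LYP-D3(BJ)/def2-SVP in the gas phase was 4.5 kcal/mol too low.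

Now I change the kind of energy. Zero-point energy is the vibrational energy that a molecule keeps even in its lowest vibrational state. With it I get a barrier in electronic energy with zero-point energy above the reactant at its lowest located minimum at ωB97M-V/def2-TZVP//B3LYP-D3(BJ)/def2-SVP in the gas phase that comes to 30.7 kcal/mol. Next comes a barrier in enthalpy above the reactant at its lowest located minimum at ωB97M-V/def2-TZVP//B3LYP-D3(BJ)/def2-SVP in the gas phase that comes to 30.0 kcal/mol. Then a barrier in free energy (harmonic, 1 atm) above the reactant at its lowest located minimum at ωB97M-V/def2-TZVP//B3LYP-D3(BJ)/def2-SVP in the gas phase that comes to 32.9 kcal/mol. Treating the low modes differently leaves a barrier in free energy (low modes after Grimme, 1 atm) above the reactant at its lowest located minimum at ωB97M-V/def2-TZVP//B3LYP-D3(BJ)/def2-SVP in the gas phase that comes to 32.1 kcal/mol. The other standard state brings a barrier in free energy (low modes after Grimme, 1 M) above the reactant at its lowest located minimum at ωB97M-V/def2-TZVP//B3LYP-D3(BJ)/def2-SVP in the gas phase that comes to 32.1 kcal/mol.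

Now the level, on the same geometries: with the saddle point and the minima on both sides kept as optimised at B3LYP-D3(BJ)/def2-SVP, the barrier in electronic energy above the reactant at its lowest located minimum in the gas phase comes to 25.6 kcal/mol at B3LYP-D3(BJ)/def2-SVP, 32.8 kcal/mol at M06-2X/6-31G(d), 32.5 kcal/mol at ωB97X-D/def2-TZVP and 31.9 kcal/mol at ωB97M-V/def2-TZVP. As one shift, set against B3LYP-D3(BJ)/def2-SVP, M06-2X/6-31G(d)//B3LYP-D3(BJ)/def2-SVP raises the barrier, counted from the reactant at its lowest located minimum, by 7.2 kcal/mol, both in electronic energy in the gas phase. As another, set against B3LYP-D3(BJ)/def2-SVP, ωB97X-D/def2-TZVP//B3LYP-D3(BJ)/def2-SVP raises the barrier, counted from the reactant at its lowest located minimum, by 6.9 kcal/mol, both in electronic energy in the gas phase.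

The media remain. For acetonitrile, going from the gas phase to the SMD (solvation model based on density) continuum model of acetonitrile at B3LYP-D3(BJ)/def2-SVP, in electronic energy, moves the barrier, counted from the reactant at its lowest located minimum, by 0.4 kcal/mol, which counts as about the same. For toluene, going from the gas phase to the SMD (solvation model based on density) continuum model of toluene at B3LYP-D3(BJ)/def2-SVP, in electronic energy, moves the barrier, counted from the reactant at its lowest located minimum, by 0.4 kcal/mol, which counts as about the same.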